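Which bonds change in the step `C1=CC2CC[C@@H]3C(=Cc4n5c(ccc4N3[C:3](=[O:2])[O:5][C:7]([CH3:4])(C)C)ncc5)C=2CC1>>C[C:7](=[CH2:4])C.c1cnc2ccc3N([C:3]([OH:2])=[O:5])[C@@H]4CCC5C=CCCC=5C4=Cc3n12`, what does its transition state look like, and how high is its barrier?

O2-H4 forms, C7-O5 breaks and C4-H4 breaks. As drawn, C3-O2 becomes single, O5-C3 becomes a double bond and C7-C4 rises to a double bond. Read left to right, the step is a loss of isobutene from a tert-butyl carbamate.

C7 is the central carbon of the tert-butyl group: it bears O5, C4 and two further methyl groups. C4 is a methyl carbon of that group, and H4 is one of its hydrogens. C3 is the carbonyl carbon of the carbamate, bonded to O2, O5 and a ring nitrogen. H4 is bonded to C4 in the reactant and to O2 in the product. In the product O5 is the carbonyl oxygen on C3, and C7 and C4 share the double bond of isobutene, a separate molecule. The fused ring system on the nitrogen has no bond drawn as forming or breaking.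

How far is C7-O5 stretched at the saddle point, and where does H4 stand between C4 and O2? In the reactant the optimised structure shows C7-O5 measuring 1.47 Å at the path's reactant end and C4-H4 at 1.09 Å in the path's first minimum. The saddle point shows O2-H4 of length 1.40 Å and C7-O5 at 2.19 Å and C4-H4 at 1.26 Å. The other side of the step has O2-H4 measuring 0.98 Å at the end of the path.

How far has each bond changed there? On that question, GFN2-xTB provided the Wiberg bond orders. Around H4 stand O2-H4 with a bond order of 0.28 in the transition structure and C4-H4 with a bond order of 0.54. At C3 the pair is C3-O2 with a bond order of 1.34 and O5-C3 with a bond order of 1.44. On the tert-butyl side come C7-O5 with a bond order of 0.20 and C7-C4 with a bond order of 1.36.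

How high is the step? For that height, the zero is the path's first minimum, with gas-phase electronic energy. The origin of both geometries and energies is OrbMol v2, which is a neural network potential. The potential was built to copy ωB97M-V in def2-TZVPD. A small network trained on related steps at the potential's target DFT level corrected the electronic energies. This step carries an activation barrier of 41.4 kcal/mol. Where do the products lie? The calculation places them at an energy change of 11.5 kcal/mol, between the two end minima, with the products together as one complex. The path was traced from one initial conformer. The electronic energies include no zero-point energy, while a hydrogen moves in this step.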